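Question: in the step `Fc1ccccc1[C:9]1=[CH:3][C@@H:4]([SiH3:8])[CH:6]=[CH:2]1>>Fc1ccccc1[C:9]1=[CH:2][C@H:6]([SiH3:8])[CH:4]=[CH:3]1`, which bonds change between which labelled atoms, and how high is the barrier?

The reactant `Fc1ccccc1[C:9]1=[CH:3][C@@H:4]([SiH3:8])[CH:6]=[CH:2]1` holds a five-membered carbon ring with one aryl substituent and one silyl group. The silyl group, Si8, stands on C4, the saturated carbon of the ring, and C4 also bears one hydrogen. One ring neighbour of C4 is C6, which bears one hydrogen and is doubly bonded to C2. C2 bears one hydrogen as well. The other ring neighbour of C4 is C3, which bears one hydrogen and is doubly bonded to C9. C9 has no hydrogen: it carries the aryl substituent, a phenyl ring with fluorine on the carbon next to its point of attachment. A single bond, C2-C9, closes the ring and links the two double bonds.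

As drawn, from left to right, this step is a [1,5]-sigmatropic shift of a silyl group around a cyclopentadiene ring.

Si8 is the atom that changes its partner on the ring: the Si8-C4 bond breaks, and the new Si8-C6 bond forms to the neighbouring ring carbon. In the same step, C9-C3 drops to a single bond and C6-C2 drops to a single bond, while C4-C3 rises to a double bond and C2-C9 rises to a double bond. The aryl substituent stays on C9, and each ring carbon keeps its hydrogen. In the product `Fc1ccccc1[C:9]1=[CH:2][C@H:6]([SiH3:8])[CH:4]=[CH:3]1`, C6 is the saturated ring carbon, bearing the silyl group and one hydrogen, and C4 bears one hydrogen alone.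

Electronic energies in the gas phase, barriers from the reactant at its lowest located minimum; both levels on geometries from B3LYP-D3(BJ)/def2-SVP. This step's barrier is 15.0 kcal/mol at B3LYP/def2-SVP and 14.6 kcal/mol at B3LYP-D3(BJ)/def2-SVP: it moves by -0.4 kcal/mol. For that change the class's median is -0.4 kcal/mol over 212 steps computed alike; eight of ten lie between -1.1 kcal/mol and +0.4 kcal/mol; this step lies inside that span. The class's median move, -0.4 kcal/mol, is small: what counts on a next step of this class computed alike is the allowance: the barrier at B3LYP/def2-SVP with the median added came within 0.8 kcal/mol of the barrier at B3LYP-D3(BJ)/def2-SVP in eight of ten or more of these steps. On this step itself 15.0 kcal/mol with the median added gives 14.6 kcal/mol, 0.0 kcal/mol from the 14.6 kcal/mol at B3LYP-D3(BJ)/def2-SVP: within that allowance.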